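I start with the ring in which the bonds change: at the saddle point of `CCC/[C:9](C)=[S+:3]/[O-:7].C1COC([C:2]#[CH:6])O1>>CCC[C@:9]1(C)[S:3][O:7][C:2](C2OCCO2)=[CH:6]1`, the reacting atoms form a ring of five atoms, C9, S3, O7, C2 and C6. I sort these atoms by partner. C9, S3 and O7 belong to `CCC/[C:9](C)=[S+:3]/[O-:7]`. C9 carries the methyl group and the propyl group, and S3 is bonded to both C9 and O7. C2 and C6 are the two alkyne carbons of `[CH:6]#[C:2]C1OCCO1`. C2 carries the ring with two oxygens, and C6 carries the hydrogen.

The step drawn here, read from left to right, is a 1,3-dipolar cycloaddition of a sulfine (a thiocarbonyl oxide) to an alkyne.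

Now the bonds. C9-C6 is one new bond. O7-C2 is the other. C9-S3 drops to a single bond. C6-C2 is triple in the alkyne and double in `CCC[C@@]1(C)C=C(C2OCCO2)OS1`. That settles the drawing, and I move on to the energies.

I have three questions. How high is the barrier? What is the energy difference between the two ends of the path? How far do these two numbers differ from level to level?

The geometries come first. The saddle point and the minima on both sides were optimised at B3LYP-D3(BJ)/def2-SVP, and every other level I use is a single point on those geometries. One convention for all that comes next: energies are given in electronic energy at B3LYP-D3(BJ)/def2-SVP in the gas phase, unless something else is named, and a barrier is counted from the complex of the two partners.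

I begin with the geometry's own level. The calculation gives a barrier in electronic energy above the complex of the two partners at B3LYP-D3(BJ)/def2-SVP in the gas phase that comes to 21.5 kcal/mol. For the step as a whole I note a reaction energy in electronic energy between the minima at the two ends of the path at B3LYP-D3(BJ)/def2-SVP in the gas phase that comes to -53.9 kcal/mol.

Now I keep the basis set and take one functional after another.

Next comes B3LYP/def2-SVP. Here I find a barrier in electronic energy above the complex of the two partners at B3LYP/def2-SVP//B3LYP-D3(BJ)/def2-SVP in the gas phase that comes to 24.1 kcal/mol. The two ends of the path give a reaction energy in electronic energy between the minima at the two ends of the path at B3LYP/def2-SVP//B3LYP-D3(BJ)/def2-SVP in the gas phase that comes to -51.3 kcal/mol. Set against the geometry's own level, going from B3LYP-D3(BJ)/def2-SVP to B3LYP/def2-SVP//B3LYP-D3(BJ)/def2-SVP, in electronic energy in the gas phase, raises the barrier, counted from the complex of the two partners, by 2.6 kcal/mol.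

I move on to PBE0-D3(BJ)/def2-SVP. The saddle point now carries a barrier in electronic energy above the complex of the two partners at PBE0-D3(BJ)/def2-SVP//B3LYP-D3(BJ)/def2-SVP in the gas phase that comes to 20.3 kcal/mol. For the step I write down a reaction energy in electronic energy between the minima at the two ends of the path at PBE0-D3(BJ)/def2-SVP//B3LYP-D3(BJ)/def2-SVP in the gas phase that comes to -61.4 kcal/mol. As for the shift, going from B3LYP-D3(BJ)/def2-SVP to PBE0-D3(BJ)/def2-SVP//B3LYP-D3(BJ)/def2-SVP, in electronic energy in the gas phase, lowers the barrier, counted from the complex of the two partners, by 1.2 kcal/mol.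

Then ωB97X-D/def2-SVP. I take from the calculation a barrier in electronic energy above the complex of the two partners at ωB97X-D/def2-SVP//B3LYP-D3(BJ)/def2-SVP in the gas phase that comes to 25.0 kcal/mol. Beside it goes a reaction energy in electronic energy between the minima at the two ends of the path at ωB97X-D/def2-SVP//B3LYP-D3(BJ)/def2-SVP in the gas phase that comes to -59.9 kcal/mol. Again I note the shift: going from B3LYP-D3(BJ)/def2-SVP to ωB97X-D/def2-SVP//B3LYP-D3(BJ)/def2-SVP, in electronic energy in the gas phase, raises the barrier, counted from the complex of the two partners, by 3.5 kcal/mol.

That finishes the functionals. Now the basis set changes. The saddle point carries a barrier in electronic energy above the complex of the two partners at B3LYP-D3(BJ)/def2-TZVP//B3LYP-D3(BJ)/def2-SVP in the gas phase that comes to 25.3 kcal/mol. The two ends give a reaction energy in electronic energy between the minima at the two ends of the path at B3LYP-D3(BJ)/def2-TZVP//B3LYP-D3(BJ)/def2-SVP in the gas phase that comes to -38.5 kcal/mol. For this basis set, going from B3LYP-D3(BJ)/def2-SVP to B3LYP-D3(BJ)/def2-TZVP//B3LYP-D3(BJ)/def2-SVP, in electronic energy in the gas phase, raises the barrier, counted from the complex of the two partners, by 3.8 kcal/mol.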